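`c1coc([CH2:4][OH:1])n1.COC[C:9](C)=[O:7]`

The alcohol carbon C4 carries the hydroxyl oxygen O1 and is bonded to the oxazole ring, at the ring carbon between oxygen and nitrogen. The ketone carbon C9 carries the carbonyl oxygen O7, a methyl group and a methoxymethyl group. The reaction as drawn is `c1coc([CH2:4][OH:1])n1.COC[C:9](C)=[O:7]>>c1coc([CH:4]=[O:1])n1.COC[C@@H:9](C)[OH:7]`.

As drawn, from left to right, this step is an uncatalysed transfer of two hydrogens from an alcohol to a carbonyl group.

Which bonds must change? H4-C4 breaks and H4-C9 forms. O1-H1 breaks and H1-O7 forms. C4-O1 rises to a double bond, and C9-O7 drops to a single bond.

What would one expect from these structures? The forecaster reasoned that no metal or acid would be there to polarise the carbonyl. The forecaster expected H4-C4 to have to stretch substantially before C9 gained hydride character. The oxazole ring should help a little at C4 through conjugation, and the ether oxygen should slightly increase the electrophilicity of C9 through induction. These effects should trim the barrier and leave its nature unchanged. For the reaction energy, the forecaster reasoned that oxidising a primary alcohol while reducing a ketone would be uphill because a ketone should be more stabilised relative to its alcohol than an aldehyde. Conjugation of the new aldehyde with the oxazole ring should recover part of this, and the methoxymethyl group should make the ketone less stabilised.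

How high is the saddle point? Here the level is ωB97M-V/def2-TZVP//B3LYP-D3(BJ)/def2-SVP in the gas phase, energies are told in electronic energy and a barrier is measured from the separated molecules, save where something else is named. The calculation arrives at a barrier of 30.9 kcal/mol in electronic energy above the separated molecules at ωB97M-V/def2-TZVP//B3LYP-D3(BJ)/def2-SVP in the gas phase. The blind forecast of 42.0 kcal/mol for the barrier in electronic energy above the separated molecules at ωB97M-V/def2-TZVP//B3LYP-D3(BJ)/def2-SVP in the gas phase turned out 11.1 kcal/mol too high.

What does the kind of energy do to that figure? With zero-point energy included, the step has a barrier of 28.5 kcal/mol in electronic energy with zero-point energy above the separated molecules at ωB97M-V/def2-TZVP//B3LYP-D3(BJ)/def2-SVP in the gas phase. Enthalpy comes next, with a barrier of 27.4 kcal/mol in enthalpy above the separated molecules at ωB97M-V/def2-TZVP//B3LYP-D3(BJ)/def2-SVP in the gas phase. The free energy of activation is the difference in free energy between the saddle point and the separated molecules, the quantity that enters the rate of a step. The harmonic treatment yields a barrier of 42.9 kcal/mol in free energy (harmonic, 1 atm) above the separated molecules at ωB97M-V/def2-TZVP//B3LYP-D3(BJ)/def2-SVP in the gas phase. Treating the low modes after Grimme yields a barrier of 42.9 kcal/mol in free energy (low modes after Grimme, 1 atm) above the separated molecules at ωB97M-V/def2-TZVP//B3LYP-D3(BJ)/def2-SVP in the gas phase. The standard state is the remaining choice, and here the harmonic treatment yields a barrier of 41.0 kcal/mol in free energy (harmonic, 1 M) above the separated molecules at ωB97M-V/def2-TZVP//B3LYP-D3(BJ)/def2-SVP in the gas phase. The Grimme treatment then stands at a barrier of 41.0 kcal/mol in free energy (low modes after Grimme, 1 M) above the separated molecules at ωB97M-V/def2-TZVP//B3LYP-D3(BJ)/def2-SVP in the gas phase.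

What do other levels say? Level after level on the same structures (the saddle point and the minima on both sides, from B3LYP-D3(BJ)/def2-SVP), the barrier in electronic energy above the separated molecules in the gas phase reads 20.0 kcal/mol at B3LYP-D3(BJ)/def2-SVP, 29.5 kcal/mol at M06-2X/6-311+G(d,p), 24.0 kcal/mol at PBE0-D3(BJ)/def2-TZVP and 30.9 kcal/mol at ωB97M-V/def2-TZVP. Against the level of the geometry, going from B3LYP-D3(BJ)/def2-SVP to M06-2X/6-311+G(d,p)//B3LYP-D3(BJ)/def2-SVP, in electronic energy in the gas phase, raises the barrier, counted from the separated molecules, by 9.5 kcal/mol. The second comparison runs likewise: going from B3LYP-D3(BJ)/def2-SVP to PBE0-D3(BJ)/def2-TZVP//B3LYP-D3(BJ)/def2-SVP, in electronic energy in the gas phase, raises the barrier, counted from the separated molecules, by 4.0 kcal/mol.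

Where does the step lead? The path has a 9.7 kcal/mol reaction energy in electronic energy between the minima at the two ends of the path at ωB97M-V/def2-TZVP//B3LYP-D3(BJ)/def2-SVP in the gas phase. The geometry's level has a 9.0 kcal/mol reaction energy in electronic energy between the minima at the two ends of the path at B3LYP-D3(BJ)/def2-SVP in the gas phase. The step also has a 3.6 kcal/mol reaction energy in electronic energy between the separate, relaxed molecules of the two sides at ωB97M-V/def2-TZVP//B3LYP-D3(BJ)/def2-SVP in the gas phase. The blind forecast of 3.0 kcal/mol for the reaction energy in electronic energy between the separate, relaxed molecules of the two sides at ωB97M-V/def2-TZVP//B3LYP-D3(BJ)/def2-SVP in the gas phase turned out 0.6 kcal/mol too low, which counts as a hit.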